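What barrier do two kinds of calculation give for the step `O=[C:7]1[O:2][CH2:5][C@@H:1]1O>>[O:2]=[CH2:5].O=[C:7]=[CH:1]O`, and what allowance belongs to a next step of its class? In `O=[C:7]1[O:2][CH2:5][C@@H:1]1O`, C1 carries a hydroxyl group and one hydrogen, C5 is a methylene carbon, and C7, the neighbour of C1, is a carbonyl carbon. The class of this step gathers steps that start from one molecule, drawn from two public data sets and recomputed alike, in each of which, as here, a carbon-carbon bond breaks, a carbon-oxygen bond breaks, a carbon-carbon single bond becomes a double bond and a carbon-oxygen single bond becomes a double bond. In the steps of one class the same bonds change and the same ones share an atom; the members have at most 9 non-hydrogen atoms. O2 joins C5 to C7, and with the carbonyl oxygen on C7 it makes up the ester group. The reactant is a lactone with a ring of four atoms, running C1, C7, O2, C5, and C1 is its one stereocentre. In this step the ring comes apart into two molecules. C1-C5 breaks and O2-C7 breaks, the two opposite bonds of the ring. C1-C7 rises to a double bond, and C5-O2 rises to a double bond. At the saddle point the reacting atoms form a ring of four atoms. O2 ends as the carbonyl oxygen of formaldehyde, `C=O`, and C7 as the middle carbon of hydroxyketene, `O=[C:7]=[CH:1]O`, with two double bonds at C7. Counted from the minimum at the reactant end of the path: electronic energies, gas phase, geometries from B3LYP-D3(BJ)/def2-SVP throughout. +0.1 kcal/mol: by so much this step's barrier moves from M06-2X/def2-TZVP, 60.4 kcal/mol, to ωB97M-V/def2-TZVP, 60.5 kcal/mol. That move has a median of -0.9 kcal/mol in its class (99 steps computed alike) and runs from -1.5 kcal/mol to +0.7 kcal/mol in eight of ten: this step lies inside that span. A median move of -0.9 kcal/mol is less than the scatter around it: the allowance counts for more than the median; take the barrier at M06-2X/def2-TZVP of a next step computed alike and add the median of its class; the barrier at ωB97M-V/def2-TZVP should lie within 1.6 kcal/mol of that: eight of ten or more of the counted steps lay inside. Left as it stands, this step's 60.4 kcal/mol at M06-2X/def2-TZVP lies 0.1 kcal/mol from its barrier at ωB97M-V/def2-TZVP; adding the median gives 59.5 kcal/mol and leaves 1.0 kcal/mol: within the allowance; here the barrier at M06-2X/def2-TZVP taken as it is lies nearer than the sum. The 99 steps counted include this step.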